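What sits on the reacting atoms, and what has to change there? The reaction as drawn runs `O=[N+]([O-])c1cccc(C[C:8]#[CH:1])c1.C[B:6](C)[Cl:4]>>C[B:6](C)/[CH:1]=[C:8](/Cc1cccc([N+](=O)[O-])c1)[Cl:4]`. On the alkyne, C1 is the terminal carbon and carries one hydrogen. C8 carries a methylene group, and that methylene leads to a benzene ring with a nitro group in the meta position. In the other molecule, B6 carries two methyl groups and the chlorine Cl4. In the product, B6 stands on C1 and Cl4 stands on C8, and the methyl groups and the methylene have stayed where they were. Reading the two sides against each other: C1-B6 forms, C8-Cl4 forms and B6-Cl4 breaks.

As drawn, from left to right, this step is a haloboration of an alkyne, boron and the halogen adding to one side over four centres.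

What has to be known before any energy is quoted? First, where the structures come from. The saddle point and the minima on both sides were optimised at B3LYP-D3(BJ)/def2-SVP, and each other level named here is a single point on those geometries. Three questions stay open. How high is the barrier? What is the energy of the product side against the reactant side? And how far do these numbers differ from level to level?

Energies are given in electronic energy at B3LYP-D3(BJ)/def2-SVP in the gas phase and a barrier is counted from the separated molecules, unless something else is named. For the barrier, the calculation gives an 11.2 kcal/mol barrier at B3LYP-D3(BJ)/def2-SVP in the gas phase, in electronic energy, above the separated molecules. Between the two sides stands a reaction energy of -17.2 kcal/mol at B3LYP-D3(BJ)/def2-SVP in the gas phase, in electronic energy, between the separate, relaxed molecules of the two sides.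

Can one number be trusted alone? Exchange the functional, keep the basis set, and ask again. That single point gives an 8.6 kcal/mol barrier at PBE0-D3(BJ)/def2-SVP//B3LYP-D3(BJ)/def2-SVP in the gas phase, in electronic energy, above the separated molecules. For the two sides it brings a reaction energy of -20.0 kcal/mol at PBE0-D3(BJ)/def2-SVP//B3LYP-D3(BJ)/def2-SVP in the gas phase, in electronic energy, between the separate, relaxed molecules of the two sides. How large is the shift in the barrier? Set against the starting level, in electronic energy in the gas phase, the change from B3LYP-D3(BJ)/def2-SVP to PBE0-D3(BJ)/def2-SVP//B3LYP-D3(BJ)/def2-SVP lowers the barrier, counted from the separated molecules, by 2.6 kcal/mol.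

What remains is a level that exchanges functional and basis set at once. What does the barrier come to there? This single point brings a 17.6 kcal/mol barrier at ωB97X-D/def2-TZVP//B3LYP-D3(BJ)/def2-SVP in the gas phase, in electronic energy, above the separated molecules. For the two sides it has a reaction energy of -14.0 kcal/mol at ωB97X-D/def2-TZVP//B3LYP-D3(BJ)/def2-SVP in the gas phase, in electronic energy, between the separate, relaxed molecules of the two sides. And the shift, in which direction and by how much? Set against the starting level once more, in electronic energy in the gas phase, the change from B3LYP-D3(BJ)/def2-SVP to ωB97X-D/def2-TZVP//B3LYP-D3(BJ)/def2-SVP raises the barrier, counted from the separated molecules, by 6.4 kcal/mol.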